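`CC/[CH:2]=[N+:7](/C)[O-:3].CCO[C:6]#[CH:9]>>CCO[C:6]1=[CH:9][O:3][N:7](C)[C@H:2]1CC`

`CC(=O)/[CH:2]=[N+:7](/C)[O-:3].CCO[C:6]#[CH:9]>>CCO[C:6]1=[CH:9][O:3][N:7](C)[C@@H:2]1C(C)=O`

Taken from left to right as drawn, each of the two reactions is a 1,3-dipolar cycloaddition of a nitrone to an alkyne.

Both the ethyl member and the acetyl member start from the same alkyne, whose ethoxy-bearing carbon C6 is triply bonded to the terminal carbon C9, and from a nitrone core in which C2 is doubly bonded to N7, with a methyl group and a positive formal charge on N7 and a negative formal charge on O3. Each left-hand side holds these two molecules, and each right-hand side holds one, a five-membered ring running C2, N7, O3, C9, C6 and carrying no formal charges. The right-hand side has two bonds that the left-hand side lacks: C2-C6 and O3-C9 form and close the ring. C2-N7 drops to a single bond, and C6-C9, a triple bond on the left-hand side, stands as a double bond on the right-hand side. The one group changed is the substituent on C2: an ethyl group in the ethyl member, an acetyl group in the acetyl member. On each side of both reactions this group stands directly on C2, an atom whose bonds change, and its attachment atom, a methylene carbon in the ethyl member and the carbonyl carbon in the acetyl member, lies next to that atom.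

The same structures, those optimised in the gas phase, are used in both media; lower means further towards the negative; at 1.0 kcal/mol or less apart, two reaction energies are too close to call; for both members the reaction energy is taken between the separate, relaxed molecules of the two sides, right-hand side less left-hand side; what is compared throughout is the electronic reaction energy at B3LYP-D3(BJ)/def2-SVP. Taken in the gas phase, the reaction energy is -52.6 kcal/mol in the ethyl member's case and -49.4 kcal/mol in the acetyl member's; the difference comes to 3.2 kcal/mol, and the lower value belongs to the ethyl member. The ethyl member has a reaction energy of -49.7 kcal/mol in a conductor-like polarizable continuum model of toluene, the acetyl member one of -46.5 kcal/mol; the two differ by 3.2 kcal/mol, with the ethyl member the lower. On paper, the acetyl member's reaction forwards and the ethyl member's backwards add up to an exchange, whose energy is the acetyl member's reaction energy less the ethyl member's. The ethyl member's reaction energy shifts by +2.9 kcal/mol between the gas phase and the conductor-like model of toluene; the acetyl member's shifts by +2.9 kcal/mol: the difference stays at +3.2 kcal/mol, the same to the tenth. The count for this class covers 482 pairs built from 461 reactions: 0.2 kcal/mol is the median size of a difference's change, 2.9 kcal/mol that of a reaction energy's shift; in eight pairs out of ten the change is 0.5 kcal/mol or less; a lower member can be named in the gas phase in 315 pairs: in the conductor-like model of toluene the same member is lower in 299, the other in none, and the call is too close in 16; this pair is one of the pairs counted for the class. In the case of one more pair from this class, carry the difference in the gas phase over unchanged; eight times out of ten the difference in the conductor-like model of toluene lies within 0.5 kcal/mol of that; in 299 of the 315 ranked pairs the lower member stays the same; a difference changes by 0.2 kcal/mol in the median, a reaction energy on its own shifts by 2.9 kcal/mol: at least twice as much; the accuracy of the continuum model is not what these counts test. The rule holds exactly here: the difference is the same to the tenth at both settings; the ranking is the same both times: the ethyl member lies lower in the gas phase and in the conductor-like model of toluene.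

How often such an estimate holds was counted on some computed cases of the class; for further cases it may hold less often.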